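`CO/[CH:2]=[CH:1]\[CH:6]=[CH2:8].N#C[C:5]#[C:9]C#N>>CO[C@H:2]1[CH:1]=[CH:6][CH2:8][C:5](C#N)=[C:9]1C#N`

`Cl/[CH:2]=[CH:1]\[CH:6]=[CH2:8].N#C[C:5]#[C:9]C#N>>N#C[C:5]1=[C:9](C#N)[C@@H:2](Cl)[CH:1]=[CH:6][CH2:8]1`

As drawn, from left to right, either reaction is a Diels-Alder reaction with an alkyne as the dienophile.

One swap separates the two drawings: the methoxy member carries a methoxy group on C2, and the chloro member carries a chlorine atom on that carbon. Everything else is identical. The diene in each is a four-carbon chain, with double bonds C1-C2 and C6-C8 joined through C1-C6, and C8 is a bare methylene end. The partner in both is the same alkyne: C5 and C9 are its triple-bonded carbons, and each of them bears a cyano group.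

Two bonds form, C8-C5 and C2-C9, and none breaks outright as drawn. C1-C2 and C8-C6 each drop to a single bond, C6-C1 rises to a double bond, and C5-C9, triple in the alkyne, is double in the product. The changed group therefore stands directly on a reacting atom: C2 takes one of the new bonds, while C8 at the other end of the diene carries hydrogens alone. The group's own bond to C2 is untouched.

Each product is a six-membered carbon ring, running C2, C1, C6, C8, C5, C9, with double bonds C6-C1 and C5-C9 across the ring from each other. The cyano groups stay on C5 and C9, C8 is a ring methylene, and C2 holds one hydrogen and the changed group.

All barriers here are electronic energies in the gas phase; the two barriers have the same kind of zero: the separated molecules; the energies at both levels rest on the geometries optimised at B3LYP-D3(BJ)/def2-SVP; no lower barrier is named where the two lie within 1.0 kcal/mol.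

The methoxy member comes to a barrier of 19.4 kcal/mol at B3LYP/def2-SVP, the chloro member to one of 27.0 kcal/mol; the methoxy member's is the lower by 7.6 kcal/mol.

The methoxy member's barrier stands at 9.2 kcal/mol and the chloro member's at 17.2 kcal/mol at B3LYP-D3(BJ)/def2-SVP; between the two lies a gap of 8.0 kcal/mol, the methoxy member being the lower.

Set against B3LYP/def2-SVP, B3LYP-D3(BJ)/def2-SVP moves the methoxy member's barrier by -10.2 kcal/mol and the chloro member's by -9.8 kcal/mol; with its sign, as the chloro member's barrier less the methoxy member's, the gap reads +7.6 kcal/mol and then +8.0 kcal/mol: a move of 0.4 kcal/mol.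

Across 67 counted pairs of 89 reactions in this class, 8.7 kcal/mol is the median size of a barrier's move and 0.3 kcal/mol that of a gap's; eight of ten gaps move by 0.9 kcal/mol or less; the order that is called at B3LYP/def2-SVP, in 44 pairs, stands at B3LYP-D3(BJ)/def2-SVP in 41, is turned round in none and is too close to call in 3; the count takes in this pair too.

Should a further pair of this class come up, the gap at B3LYP-D3(BJ)/def2-SVP is usually found within 0.9 kcal/mol of the gap at B3LYP/def2-SVP; a barrier by itself moves by 8.7 kcal/mol in the median, at least twice as far as a gap (0.3 kcal/mol); these numbers are on the change of level alone, not on how true either level is.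

The gap of this pair moves by 0.4 kcal/mol, which lies within the 0.9 kcal/mol that covers eight cases of ten; the pair's order holds: the methoxy member has the lower barrier at B3LYP/def2-SVP and at B3LYP-D3(BJ)/def2-SVP.

How often such an estimate holds was counted on some computed cases of the class; for further cases it may hold less often.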